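`COc1ccc(/[CH:8]=[CH:4]\[CH2:1][O:2][C:6]#[N:7])cc1`

Let's look at the drawing first. C8 carries an aromatic ring with a methoxy group para to it, and C8 is double-bonded to C4. C4 is joined to C1, a methylene end, and C1 holds O2. O2 is bound to C6, the carbon of the cyano group, and C6 is triple-bonded to N7. Here is the reaction as drawn: `COc1ccc(/[CH:8]=[CH:4]\[CH2:1][O:2][C:6]#[N:7])cc1>>COc1ccc([C@@H:8]([CH:4]=[CH2:1])[N:7]=[C:6]=[O:2])cc1`.

As drawn, from left to right, this step is a [3,3]-sigmatropic rearrangement of an allylic cyanate or thiocyanate to an isocyanate or isothiocyanate.

Reading across the arrow, N7-C8 forms and O2-C1 breaks. C4-C8 drops to a single bond, and C1-C4 rises to a double bond. C6-O2 gains double-bond character, and C6-N7 drops from a triple to a double bond. The reacting atoms C1, O2, C6, N7, C8 and C4 form a ring of six atoms at the transition state.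

One saddle point stands between the two structures, and several correct numbers can be quoted for it. How high is it? In which kind of energy do we state that height? From where do we count?

We fix our convention now: barriers are counted from the reactant at its lowest located minimum; unless something else is named they are given in electronic energy, in the gas phase, at ωB97M-V/def2-TZVP//B3LYP-D3(BJ)/def2-SVP. The count begins with a barrier above the reactant at its lowest located minimum, in electronic energy at ωB97M-V/def2-TZVP//B3LYP-D3(BJ)/def2-SVP in the gas phase that comes to 18.4 kcal/mol. Now the vibrations enter at their zero point, and we have a barrier above the reactant at its lowest located minimum, in electronic energy with zero-point energy at ωB97M-V/def2-TZVP//B3LYP-D3(BJ)/def2-SVP in the gas phase that comes to 17.0 kcal/mol. For the correction taken alone, going from electronic energy to electronic energy with zero-point energy at B3LYP-D3(BJ)/def2-SVP in the gas phase lowers the barrier, counted from the reactant at its lowest located minimum, by 1.4 kcal/mol.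

The enthalpy of activation is the difference in enthalpy between the saddle point and the reactant: the electronic difference plus the zero-point and thermal corrections. For this step the calculation places a barrier above the reactant at its lowest located minimum, in enthalpy at ωB97M-V/def2-TZVP//B3LYP-D3(BJ)/def2-SVP in the gas phase that comes to 16.7 kcal/mol. For that correction alone, going from electronic energy to enthalpy at B3LYP-D3(BJ)/def2-SVP in the gas phase lowers the barrier, counted from the reactant at its lowest located minimum, by 1.7 kcal/mol.

In the harmonic treatment we find a barrier above the reactant at its lowest located minimum, in free energy (harmonic, 1 atm) at ωB97M-V/def2-TZVP//B3LYP-D3(BJ)/def2-SVP in the gas phase that comes to 17.8 kcal/mol. For this correction alone, going from electronic energy to free energy (harmonic, 1 atm) at B3LYP-D3(BJ)/def2-SVP in the gas phase moves the barrier, counted from the reactant at its lowest located minimum, by 0.6 kcal/mol, which counts as about the same. The treatment of the low modes is the next thing to vary, and that gives a barrier above the reactant at its lowest located minimum, in free energy (low modes after Grimme, 1 atm) at ωB97M-V/def2-TZVP//B3LYP-D3(BJ)/def2-SVP in the gas phase that comes to 17.4 kcal/mol. The standard state is the final term to vary: the harmonic treatment now gives a barrier above the reactant at its lowest located minimum, in free energy (harmonic, 1 M) at ωB97M-V/def2-TZVP//B3LYP-D3(BJ)/def2-SVP in the gas phase that comes to 17.8 kcal/mol. The low-mode treatment gives a barrier above the reactant at its lowest located minimum, in free energy (low modes after Grimme, 1 M) at ωB97M-V/def2-TZVP//B3LYP-D3(BJ)/def2-SVP in the gas phase that comes to 17.4 kcal/mol.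

Now the starting point of the count. We have one molecule here, with no partner and no complex to count from. Every barrier so far starts from the reactant at its lowest located minimum. The path has a starting point of its own, and there we have a barrier above the minimum at the reactant end of the path, in electronic energy at ωB97M-V/def2-TZVP//B3LYP-D3(BJ)/def2-SVP in the gas phase that comes to 17.6 kcal/mol.

Where does the step lead? The step comes with a reaction energy between the minima at the two ends of the path, in electronic energy at ωB97M-V/def2-TZVP//B3LYP-D3(BJ)/def2-SVP in the gas phase that comes to -25.8 kcal/mol. It also comes with a reaction energy between the minima at the two ends of the path, in electronic energy at B3LYP-D3(BJ)/def2-SVP in the gas phase that comes to -28.2 kcal/mol.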